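Note to self, starting from the drawing: `CCC[C:9]#[C:1][CH2:2][N+:8](C)(C)[O-:4]>>CCC[C:9](=[C:1]=[CH2:2])[O:4][N:8](C)C`.

On the left, N8 carries two methyl groups, a formal plus charge, the oxygen O4 with its formal minus charge, and the methylene carbon C2. C2 is bonded to the alkyne carbon C1, and the other alkyne carbon, C9, carries the propyl chain. On the right, O4 sits between N8 and C9, and N8 has kept its two methyl groups and carries no formal charge. C9, C1 and C2 now make up an allene with a methylene end. One bond forms, C9-O4, and one breaks, C2-N8. C9-C1 is drawn triple on the left and double on the right, and C1-C2 rises to a double bond.

As drawn, from left to right, this step is a [2,3] shift of propargylamine N-oxides to O-allenyl hydroxylamines.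

The saddle point and the minima on both sides were optimised at B3LYP-D3(BJ)/def2-SVP, and each of the other levels is a single point on those structures. So, for this one saddle point: what does each change of level do to the barrier? How high is the barrier at each level? And what is the reaction energy at each of them?

Convention for these notes: unless something else is named, an energy here is an electronic energy at B3LYP-D3(BJ)/def2-SVP in the gas phase and a barrier is counted from the reactant at its lowest located minimum.

Shifts come next. Keeping the basis set and changing the functional, set against B3LYP-D3(BJ)/def2-SVP, PBE0-D3(BJ)/def2-SVP//B3LYP-D3(BJ)/def2-SVP raises the barrier, counted from the reactant at its lowest located minimum, by 2.7 kcal/mol; both barriers are in electronic energy in the gas phase. Now with a change of both functional and basis set, set against B3LYP-D3(BJ)/def2-SVP, M06-2X/6-311+G(d,p)//B3LYP-D3(BJ)/def2-SVP raises the barrier, counted from the reactant at its lowest located minimum, by 11.9 kcal/mol; both barriers are in electronic energy in the gas phase. Keeping that new functional and taking another basis set, set against B3LYP-D3(BJ)/def2-SVP, M06-2X/def2-TZVP//B3LYP-D3(BJ)/def2-SVP raises the barrier, counted from the reactant at its lowest located minimum, by 12.5 kcal/mol; both barriers are in electronic energy in the gas phase.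

Now the barriers themselves, in the same order, beginning from the level of the geometry. The step has a 13.4 kcal/mol barrier in electronic energy above the reactant at its lowest located minimum at B3LYP-D3(BJ)/def2-SVP in the gas phase. For the first of the other levels, the same saddle point carries a 16.1 kcal/mol barrier in electronic energy above the reactant at its lowest located minimum at PBE0-D3(BJ)/def2-SVP//B3LYP-D3(BJ)/def2-SVP in the gas phase. Next in line stands a 25.3 kcal/mol barrier in electronic energy above the reactant at its lowest located minimum at M06-2X/6-311+G(d,p)//B3LYP-D3(BJ)/def2-SVP in the gas phase. The list of barriers closes with a 25.9 kcal/mol barrier in electronic energy above the reactant at its lowest located minimum at M06-2X/def2-TZVP//B3LYP-D3(BJ)/def2-SVP in the gas phase.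

Then the product side, with the levels in that same order again. The allene product and the reactant are separated by a reaction energy of -19.0 kcal/mol in electronic energy between the reactant and the product, each at its lowest located minimum at B3LYP-D3(BJ)/def2-SVP in the gas phase. The first single-point level gives a reaction energy of -18.2 kcal/mol in electronic energy between the reactant and the product, each at its lowest located minimum at PBE0-D3(BJ)/def2-SVP//B3LYP-D3(BJ)/def2-SVP in the gas phase. The next entry in my notes is a reaction energy of -9.9 kcal/mol in electronic energy between the reactant and the product, each at its lowest located minimum at M06-2X/6-311+G(d,p)//B3LYP-D3(BJ)/def2-SVP in the gas phase. The last entry is a reaction energy of -10.1 kcal/mol in electronic energy between the reactant and the product, each at its lowest located minimum at M06-2X/def2-TZVP//B3LYP-D3(BJ)/def2-SVP in the gas phase.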